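`CC[C@@H]1[C@@H](C)[C@@H:9]2[N:6]=[N:7][C@H:3]1[CH:5]=[N:2]2`

Notes to self on this one. C3 and C9 are the two bridgeheads of the bicyclic reactant, and three two-atom bridges join them. One bridge is the double-bonded pair N7 and N6, with N7 on C3 and N6 on C9. The second is the imine pair, with C5 on C3 and N2 on C9. The third is two saturated carbons: the one next to C3 carries the ethyl group, and the one next to C9 carries the methyl group.

The step as drawn: `CC[C@@H]1[C@@H](C)[C@@H:9]2[N:6]=[N:7][C@H:3]1[CH:5]=[N:2]2>>CC[C@@H]1[C@@H](C)[CH:9]=[N:2][CH:5]=[CH:3]1.[N:7]#[N:6]`.

As drawn, from left to right, this step is a retro-Diels-Alder loss of dinitrogen from the bridged adduct of an azine and an alkene or allene.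

Two bonds break, C3-N7 and N6-C9. N7-N6 leaves as the triple bond of dinitrogen. The six-membered ring left behind holds C3, C5, N2, C9 and the two substituted carbons. In it C3-C5 rises to a double bond, C9-N2 rises to a double bond, and N2-C5 drops to a single bond.

The forecaster expected a real barrier since both carbon-nitrogen bonds would have to stretch before product stabilization became available. It reasoned that the conjugated ring would lower that barrier against a saturated analogue. The forecaster argued that stretching N6-C9 would put developing character on C9 and that this character could spread through N2 into C5. Stretching C3-N7 should give C3 a poorer outlet. So the forecaster expected N6-C9 to lead with C3-N7 following in the same event. The forecaster expected a central transition state and a path in one stage.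

Now the calculation. Unless something else is named, an energy here is an electronic energy at B3LYP-D3(BJ)/def2-SVP in the gas phase and a barrier is counted from the minimum at the reactant end of the path. By bond order is meant the Wiberg bond order in the IAO basis, by charge the IAO charge. Watch C3-N7 and N6-C9: 1% of the way along the stretch of the path in which the bonds change, the electronic energy at B3LYP-D3(BJ)/def2-SVP in the gas phase lies 1.4 kcal/mol above the minimum at the reactant end of the path; C3-N7 measures 1.58 Å (bond order 0.88), N6-C9 measures 1.55 Å (0.89).

Where does the transition state lie? The transition state comes at 28% of the stretch of the path in which the bonds change. The blind forecast that the transition state would be central does not hold: judged by how far the bond changes have come, the transition state is early.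

How high is the climb? The climb comes out as an 11.8 kcal/mol barrier above the minimum at the reactant end of the path, in electronic energy at ωB97M-V/def2-TZVP//B3LYP-D3(BJ)/def2-SVP in the gas phase. The path itself has an 8.3 kcal/mol barrier above the minimum at the reactant end of the path, in electronic energy at B3LYP-D3(BJ)/def2-SVP in the gas phase. For the height, the blind forecast of 28.0 kcal/mol for the barrier in electronic energy above the minimum at the reactant end of the path at B3LYP-D3(BJ)/def2-SVP in the gas phase lies 19.7 kcal/mol over the calculated value.

Do C3-N7 and N6-C9 change in step? C3-N7 and N6-C9 are about equally far along at the transition state. Bond by bond, C3-N7 is half changed at 33% of the stretch of the path in which the bonds change, and N6-C9 is half changed at 36% of that stretch. As to the sequence, the blind forecast that N6-C9 would change before C3-N7 along the path stays open: the calculation does not settle it. The forecast that the path would run in one stage holds: along the path the bonds change in one stage.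

Once more C3-N7 and N6-C9: 49% of the way along the stretch of the path in which the bonds change, the electronic energy at B3LYP-D3(BJ)/def2-SVP in the gas phase lies 1.7 kcal/mol above the minimum at the reactant end of the path; C3-N7 measures 2.11 Å (bond order 0.26), N6-C9 measures 2.01 Å (0.29).

At 49% of that stretch the path is not yet at its end: the energy there lies 31.5 kcal/mol above the minimum at the product end of the path. The calculation gives a -29.8 kcal/mol reaction energy between the minima at the two ends of the path, in electronic energy at B3LYP-D3(BJ)/def2-SVP in the gas phase.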